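Question: how high is the barrier of the endo cycloaddition `C/[N+:3]([CH2-:5])=[CH:9]/C#N.CO[CH:8]=[CH2:4]>>CO[C@H:8]1[CH2:5][N:3](C)[C@H:9](C#N)[CH2:4]1`, and how does the figure depend on the way it is quoted?

Read the structures as drawn. In `C/[N+:3]([CH2-:5])=[CH:9]/C#N` the positively charged N3 carries a methyl group and stands between two carbons: C5, a bare methylene end with the formal negative charge, and C9, which bears the cyano group. In `CO[CH:8]=[CH2:4]` the methoxy group sits on C8, while C4 is the unsubstituted end of the double bond. C9-C4 forms and C5-C8 forms, so a five-membered ring closes, giving `CO[C@@H]1C[C@@H](C#N)N(C)C1`.

The forecaster reasoned that additions of this type onto simple alkenes should cost little. It thought that the cyano group would stabilise the ylide and damp its reactivity, and that the vinyl ether would be only a moderately activated partner. For the reaction energy, the forecaster argued that trading one pi bond and the delocalised ylide for two sigma bonds should release much energy, and that the stabilised ylide would temper this somewhat.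

One convention comes before any value: unless something else is named, an energy here is an electronic energy at ωB97M-V/def2-TZVP on geometries from B3LYP-D3(BJ)/def2-SVP in the gas phase, and a barrier is counted from the separated molecules. For this saddle point the calculation finds a barrier in electronic energy above the separated molecules at ωB97M-V/def2-TZVP//B3LYP-D3(BJ)/def2-SVP in the gas phase that comes to 7.2 kcal/mol. On the height of the climb, the blind forecast of 12.0 kcal/mol for the barrier in electronic energy above the separated molecules at ωB97M-V/def2-TZVP//B3LYP-D3(BJ)/def2-SVP in the gas phase was 4.8 kcal/mol too high. The blind forecast of -40.0 kcal/mol for the reaction energy in electronic energy between the separate, relaxed molecules of the two sides at ωB97M-V/def2-TZVP//B3LYP-D3(BJ)/def2-SVP in the gas phase was 20.3 kcal/mol too high.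

Now the kind of energy. With vibrations included, going from electronic energy to electronic energy with zero-point energy at B3LYP-D3(BJ)/def2-SVP in the gas phase raises the barrier, counted from the separated molecules, by 1.2 kcal/mol. As for the enthalpy, going from electronic energy to enthalpy at B3LYP-D3(BJ)/def2-SVP in the gas phase moves the barrier, counted from the separated molecules, by 0.5 kcal/mol, which counts as about the same. The free energy of activation is the difference in free energy between the saddle point and the chosen starting point, thermal and entropic terms included, at a stated standard state. Here going from electronic energy to free energy (harmonic, 1 atm) at B3LYP-D3(BJ)/def2-SVP in the gas phase raises the barrier, counted from the separated molecules, by 14.3 kcal/mol. With the low modes treated after Grimme and the standard state changed, the same saddle point has a barrier in free energy (low modes after Grimme, 1 M) above the separated molecules at ωB97M-V/def2-TZVP//B3LYP-D3(BJ)/def2-SVP in the gas phase that comes to 19.6 kcal/mol.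

Next the level of theory: on the geometries optimised at B3LYP-D3(BJ)/def2-SVP, the saddle point's and those of the minima on both sides, the barrier in electronic energy above the separated molecules in the gas phase comes to 3.8 kcal/mol at B3LYP-D3(BJ)/def2-SVP, 3.8 kcal/mol at M06-2X/6-31G(d), 5.3 kcal/mol at PBE0-D3(BJ)/def2-TZVP, 5.9 kcal/mol at ωB97X-D/def2-SVP and 7.2 kcal/mol at ωB97M-V/def2-TZVP.

Finally the medium. For acetonitrile, going from the gas phase to the SMD (solvation model based on density) continuum model of acetonitrile at B3LYP-D3(BJ)/def2-SVP, in electronic energy, raises the barrier, counted from the separated molecules, by 3.0 kcal/mol. For toluene, going from the gas phase to the SMD (solvation model based on density) continuum model of toluene at B3LYP-D3(BJ)/def2-SVP, in electronic energy, raises the barrier, counted from the separated molecules, by 1.8 kcal/mol.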